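`COc1ccc(Nc2nc(N3CCNCC3)ncc2F)c[c:2]1[Br:3].[Cu:4]<-1(<-[n]2c(-c3[n]1cccc3)cccc2)[N:1]1C(CCC1)=O`

On both sides of this step the bipyridine stays on Cu4, the pyrrolidinone ring stays attached through N1, and the aryl ring keeps its methoxy group and its amine link to a fluoropyrimidine carrying a piperazine. Here is the step, with the aryl bromide and the copper complex going in:

`COc1ccc(Nc2nc(N3CCNCC3)ncc2F)c[c:2]1[Br:3].[Cu:4]<-1(<-[n]2c(-c3[n]1cccc3)cccc2)[N:1]1C(CCC1)=O>>[Cu:4]<-1(<-[n]2c(cccc2)-c2[n]1cccc2)([N:1]1C(=O)CCC1)([c:2]1cc(ccc1OC)Nc1c(F)cnc(N2CCNCC2)n1)[Br:3]`

A neural network potential named OrbMol v2 gave the structures and energies. The action sits at C2, the ring carbon next to the one bearing the methoxy group. In the drawing Cu4-C2 and Cu4-Br3 form while C2-Br3 breaks. As drawn, the step is an oxidative addition of an aryl halide to a neutral copper complex. Now look at what sits on the metal. At the start Cu4 bears bipyridine and a deprotonated pyrrolidinone. The carbonyl of the pyrrolidinone sits on the ring carbon next to N1. The fluoropyrimidine and the piperazine stay away from the metal in the drawing, and their atoms take no part in the change.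

The drawing leaves some matters open, and I will take them in turn. What do the marks between the bipyridine nitrogens and Cu4 stand for? Arrows in the drawing mark ligands that give both electrons of the bond. Do the aryl bromide and the copper complex go in as separate partners, or as a pair? The two drawn molecules make up one complex at the start. Does C2 or Br3 already touch the metal in that pair? The aryl halide is not yet bound to Cu4 at the start, and its approach is part of the climb. Which spin state does the complex carry? The complex was computed as a singlet at all three points.

Now the shape at the outset, at the top and at the finish. Follow the breaking link first. C2-Br3 goes from 1.89 Å through 2.26 Å at the top to 2.88 Å. Then come the new links to the metal. At the top Cu4-C2 is 2.04 Å, at the finish 1.89 Å. At the top Cu4-Br3 is 2.37 Å, at the finish 2.30 Å. The pyrrolidinone nitrogen stays attached the whole way. At the top Cu4-N1 is 1.96 Å, at the finish 1.89 Å. Angles at the metal complete the picture. The angle C2-Cu4-Br3 moves from 61° at the top to 86° at the finish. The angle N1-Cu4-C2 goes from 94° at the top to 85° at the finish.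

On to the energies. OrbMol v2 aims to copy ωB97M-V/def2-TZVPD; a small network taught at this level on similar steps corrected the electronic energies. The electronic energies hold no zero-point energy. Barriers are counted from the starting minimum, as gas-phase electronic energy. This step has an activation barrier of 29.7 kcal/mol. The start is one located arrangement of the partners, in one conformer, which need not be the lowest. The step ends 23.0 kcal/mol above its start. The remaining steps of the cycle were left out. One nitrogen of the chelating ligand is held only loosely by copper once this step has ended.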